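Question: for the cleavage of the ring in `C[N:7]1[C:3](=O)[CH2:4][C@@H:1]1c1cccc(C#N)c1` into `CN=C=O` and `C=Cc1cccc(C#N)c1`, what does the phrase "the barrier" stand for, and how does its value depend on the way it is quoted?

Answer. Start with the structure as drawn. The reactant holds a four-membered ring made of N7, C3, C4 and C1. N7 carries a methyl group. C3 is the carbonyl carbon and bears the oxygen. C4 is a methylene group. C1 is the stereocentre and carries a phenyl ring that has a cyano group in the meta position. To reach the two products, C4-C3 breaks and C1-N7 breaks. On the side of the vinyl compound, C4-C1 rises to a double bond. On the side of the other fragment, N7-C3 rises to a double bond, next to the carbonyl oxygen that stays on C3. One molecule goes in and two come out, so there is a lone reactant from which to count.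

How high is the saddle point above this reactant? From which minimum is the height counted? What do other levels of theory give on the same geometries, and what does a surrounding medium do?

A convention comes before any value: unless something else is named, an energy here is an electronic energy at ωB97M-V/def2-TZVP on geometries from B3LYP-D3(BJ)/def2-SVP in the gas phase, and a barrier is counted from the reactant at its lowest located minimum. With that settled, the ring opening has a barrier in electronic energy above the reactant at its lowest located minimum at ωB97M-V/def2-TZVP//B3LYP-D3(BJ)/def2-SVP in the gas phase that comes to 54.5 kcal/mol.

Now the starting point of the count. The path that runs through the saddle point ends in a minimum on either side. For this step the calculation finds a barrier in electronic energy above the minimum at the reactant end of the path at ωB97M-V/def2-TZVP//B3LYP-D3(BJ)/def2-SVP in the gas phase that comes to 54.5 kcal/mol.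

Next, the level of theory, with the geometries kept fixed. Side by side, the barrier in electronic energy above the reactant at its lowest located minimum in the gas phase, always with the saddle point and the minima on both sides as optimised at B3LYP-D3(BJ)/def2-SVP, comes to 49.9 kcal/mol at B3LYP-D3(BJ)/def2-SVP, 45.3 kcal/mol at B3LYP-D3(BJ)/def2-TZVP, 53.6 kcal/mol at M06-2X/def2-TZVP, 55.3 kcal/mol at ωB97X-D/def2-TZVP and 54.5 kcal/mol at ωB97M-V/def2-TZVP. Each value can also be set against the level of the geometry itself. With the same functional, going from B3LYP-D3(BJ)/def2-SVP to B3LYP-D3(BJ)/def2-TZVP//B3LYP-D3(BJ)/def2-SVP, in electronic energy in the gas phase, lowers the barrier, counted from the reactant at its lowest located minimum, by 4.6 kcal/mol. With another functional, going from B3LYP-D3(BJ)/def2-SVP to M06-2X/def2-TZVP//B3LYP-D3(BJ)/def2-SVP, in electronic energy in the gas phase, raises the barrier, counted from the reactant at its lowest located minimum, by 3.6 kcal/mol. For a third, going from B3LYP-D3(BJ)/def2-SVP to ωB97X-D/def2-TZVP//B3LYP-D3(BJ)/def2-SVP, in electronic energy in the gas phase, raises the barrier, counted from the reactant at its lowest located minimum, by 5.3 kcal/mol.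

The medium comes at the end, with two continuum models for each of two solvents. For acetonitrile, going from the gas phase to a conductor-like polarizable continuum model of acetonitrile at B3LYP-D3(BJ)/def2-SVP, in electronic energy, lowers the barrier, counted from the reactant at its lowest located minimum, by 1.4 kcal/mol, and going from the gas phase to the SMD (solvation model based on density) continuum model of acetonitrile at B3LYP-D3(BJ)/def2-SVP, in electronic energy, lowers the barrier, counted from the reactant at its lowest located minimum, by 1.3 kcal/mol. For toluene, going from the gas phase to a conductor-like polarizable continuum model of toluene at B3LYP-D3(BJ)/def2-SVP, in electronic energy, moves the barrier, counted from the reactant at its lowest located minimum, by 0.7 kcal/mol, which counts as about the same, and going from the gas phase to the SMD (solvation model based on density) continuum model of toluene at B3LYP-D3(BJ)/def2-SVP, in electronic energy, moves the barrier, counted from the reactant at its lowest located minimum, by 0.2 kcal/mol, which counts as about the same.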